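For the step `N#C[C:4]#[N+:9][O-:6].C[C:2](c1ncco1)=[S:1]>>C[C@:2]1(c2ncco2)[O:6][N:9]=[C:4](C#N)[S:1]1`, how high is the barrier at each of three levels of theory, and what does each change of level do to it?

The ring of atoms in which the bonds change has five members at the saddle point: C4, N9, O6, C2 and S1. On the left of the arrow, C4 carries the cyano group and is triply bonded to N9, which carries O6; N9 bears the formal positive charge and O6 the formal negative one. In the other reactant, C2 carries a methyl group and an oxazole ring and is doubly bonded to S1. Two bonds form, C4-S1 and O6-C2. S1-C2 drops to a single bond. C4-N9 is drawn triple on the left and double on the right, where C4 still holds the cyano group and C2 holds both O6 and S1. The step drawn here, read from left to right, is a 1,3-dipolar cycloaddition of a nitrile oxide to a thiocarbonyl group.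

The saddle point and the minima on both sides were optimised at B3LYP-D3(BJ)/def2-SVP. The levels M06-2X/6-311+G(d,p) and ωB97M-V/def2-TZVP enter as single points on those structures. What does going to each of them do to the barrier, and what barrier stands at each level? The setting, unless another is named: electronic energy, B3LYP-D3(BJ)/def2-SVP, the gas phase, with a barrier measured from the separated molecules.

Take M06-2X/6-311+G(d,p) first. Set against B3LYP-D3(BJ)/def2-SVP, M06-2X/6-311+G(d,p)//B3LYP-D3(BJ)/def2-SVP raises the barrier, counted from the separated molecules, by 4.7 kcal/mol; both barriers are in electronic energy in the gas phase. Next comes ωB97M-V/def2-TZVP. Set against B3LYP-D3(BJ)/def2-SVP, ωB97M-V/def2-TZVP//B3LYP-D3(BJ)/def2-SVP raises the barrier, counted from the separated molecules, by 3.9 kcal/mol; both barriers are in electronic energy in the gas phase.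

Now the barriers themselves, in the same order, with the geometry's own level at the head. Level after level on the same structures (the saddle point and the minima on both sides, from B3LYP-D3(BJ)/def2-SVP), the barrier in electronic energy above the separated molecules in the gas phase reads 3.7 kcal/mol at B3LYP-D3(BJ)/def2-SVP, 8.4 kcal/mol at M06-2X/6-311+G(d,p) and 7.6 kcal/mol at ωB97M-V/def2-TZVP.

What remains is the energy of the whole step, from the two reactants to the ring product. The opening figure is a reaction energy of -31.7 kcal/mol at B3LYP-D3(BJ)/def2-SVP in the gas phase, in electronic energy, between the separate, relaxed molecules of the two sides. The second entry in the same order of levels is a reaction energy of -41.1 kcal/mol at M06-2X/6-311+G(d,p)//B3LYP-D3(BJ)/def2-SVP in the gas phase, in electronic energy, between the separate, relaxed molecules of the two sides. The calculation closes with a reaction energy of -43.9 kcal/mol at ωB97M-V/def2-TZVP//B3LYP-D3(BJ)/def2-SVP in the gas phase, in electronic energy, between the separate, relaxed molecules of the two sides.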